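The ring of atoms in which the bonds change is the place to begin, and it can be read off the reaction as drawn: `C/[N+:8]([O-:9])=[CH:2]/c1cccc(Cl)c1.c1cc([C:3]#[CH:7])co1>>C[N:8]1[O:9][CH:7]=[C:3](c2ccoc2)[C@H:2]1c1cccc(Cl)c1`. As drawn, from left to right, this step is a 1,3-dipolar cycloaddition of a nitrone to an alkyne. The ring has five atoms: C2, N8 and O9 from the nitrone, C3 and C7 from the alkyne. C2 carries the chlorophenyl ring and N8 the methyl group; C3 carries the furan ring and C7 a hydrogen. Two bonds form, C2-C3 and O9-C7. C2-N8 drops to a single bond. C3-C7, a triple bond as drawn, stands as a double bond in the product.

One saddle point connects these structures, yet its barrier can be quoted as several numbers, all correct. How high does it stand, and counted from where? What do other levels give for the same geometries? A convention comes first: the level is ωB97M-V/def2-TZVP//B3LYP-D3(BJ)/def2-SVP in the gas phase, the energies are given in electronic energy and a barrier is counted from the separated molecules, unless something else is named. The calculation finds a barrier of 15.0 kcal/mol in electronic energy above the separated molecules at ωB97M-V/def2-TZVP//B3LYP-D3(BJ)/def2-SVP in the gas phase for this saddle point.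

The two partners also form a complex, and that minimum is a starting point of its own. From it, the same saddle point carries a barrier of 22.7 kcal/mol in electronic energy above the complex of the two partners at ωB97M-V/def2-TZVP//B3LYP-D3(BJ)/def2-SVP in the gas phase. How far apart do the two zeros lie at the level of the geometries? Counted from the complex of the two partners the barrier in electronic energy at B3LYP-D3(BJ)/def2-SVP in the gas phase is 9.7 kcal/mol higher than counted from the separated molecules. One caution: in a basis of this size each partner borrows the other's basis functions once the two are close, which lowers the complex and the transition state by a few kcal/mol against the separated molecules (basis-set superposition).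

The structures can stay fixed while the level changes. What does each level give? With the saddle point and the minima on both sides kept as optimised at B3LYP-D3(BJ)/def2-SVP, the barrier in electronic energy above the separated molecules in the gas phase comes to 10.5 kcal/mol at B3LYP-D3(BJ)/def2-SVP, 15.5 kcal/mol at B3LYP-D3(BJ)/def2-TZVP, 16.9 kcal/mol at M06-2X/def2-TZVP, 13.5 kcal/mol at PBE0-D3(BJ)/def2-TZVP and 15.0 kcal/mol at ωB97M-V/def2-TZVP. Each of the shifts can be stated on its own. Taking the functional of the geometries first, with B3LYP-D3(BJ)/def2-SVP as the reference, B3LYP-D3(BJ)/def2-TZVP//B3LYP-D3(BJ)/def2-SVP gives a barrier, counted from the separated molecules, that is 5.0 kcal/mol higher, in electronic energy in the gas phase. Next, with B3LYP-D3(BJ)/def2-SVP as the reference, M06-2X/def2-TZVP//B3LYP-D3(BJ)/def2-SVP gives a barrier, counted from the separated molecules, that is 6.4 kcal/mol higher, in electronic energy in the gas phase. Last, with B3LYP-D3(BJ)/def2-SVP as the reference, PBE0-D3(BJ)/def2-TZVP//B3LYP-D3(BJ)/def2-SVP gives a barrier, counted from the separated molecules, that is 3.0 kcal/mol higher, in electronic energy in the gas phase.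

What remains is the end of the path, the product `CN1OC=C(c2ccoc2)[C@H]1c1cccc(Cl)c1`. The step comes with a -33.2 kcal/mol reaction energy in electronic energy between the minima at the two ends of the path at B3LYP-D3(BJ)/def2-SVP in the gas phase. The same path carries a -38.4 kcal/mol reaction energy in electronic energy between the minima at the two ends of the path at ωB97M-V/def2-TZVP//B3LYP-D3(BJ)/def2-SVP in the gas phase.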